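Student: How close can a forecast from the structures alone come to what the calculation finds for this step?

Tutor: Begin with what the forecaster could see, and what not. It had no number from the calculation. It had the bonds that change, the level and the medium, and it had the drawn reaction, `[BH3-:8][NH3+:6].C[C@@H](Br)[CH:7]=[O:9]>>[BH2:8][NH2:6].C[C@@H](Br)[CH2:7][OH:9]`. As drawn, from left to right, this step is a transfer of two hydrogens from an amine borane to a carbonyl group. Partner A is `[BH3-:8][NH3+:6]`, which bears H6, H8, N6 and B8, and partner B is `C[C@@H](Br)[CH:7]=[O:9]`, which bears C7 and O9.

Now read the structures. N6 carries H6, B8 carries H8, and N6 and B8 are bonded to each other. C7 is double-bonded to O9 and joined to a carbon that carries bromine and a methyl group. H6-O9 and H8-C7 form, while H6-N6 and B8-H8 break.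

The forecaster reasoned that H8 would move to C7 as a hydride and that H6 would move to O9 as a proton. It reasoned that the bromine beside C7 should make that carbon more electrophilic. The forecaster argued that hydride delivery should then be easier. It thought that an aldehyde should leave C7 open to the approach of H8. The forecaster concluded that the barrier should be judged from these features.

The forecaster expected the hydride motion to run ahead of the proton motion at the saddle point. It guessed a length for B8-H8 and a length for H6-O9. The forecaster concluded that the position between reactant and product should be central since the hydride transfer would be advanced and the proton transfer would lag.

Now to the calculation. The path runs in one stage. The next question is the height of the climb. Unless something else is named, an energy here is an electronic energy at ωB97M-V/def2-TZVP on geometries from B3LYP-D3(BJ)/def2-SVP in the gas phase, and a barrier is counted from the separated molecules. For this step the calculation gives a barrier of 2.4 kcal/mol in electronic energy above the separated molecules at ωB97M-V/def2-TZVP//B3LYP-D3(BJ)/def2-SVP in the gas phase. The blind forecast of 20.0 kcal/mol for the barrier in electronic energy above the separated molecules at ωB97M-V/def2-TZVP//B3LYP-D3(BJ)/def2-SVP in the gas phase lies 17.6 kcal/mol over the calculated value. The whole step carries a -26.8 kcal/mol reaction energy in electronic energy between the separate, relaxed molecules of the two sides at ωB97M-V/def2-TZVP//B3LYP-D3(BJ)/def2-SVP in the gas phase.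

What does the saddle point cost the partners? The first cost is 17.1 kcal/mol of electronic energy to distort partner A into its transition-state shape at B3LYP-D3(BJ)/def2-SVP in the gas phase. Beside it stands 16.8 kcal/mol of electronic energy to distort partner B into its transition-state shape at B3LYP-D3(BJ)/def2-SVP in the gas phase. Set against these costs stands an electronic interaction energy of -37.2 kcal/mol between the two distorted partners at the transition state at B3LYP-D3(BJ)/def2-SVP in the gas phase. The frontier orbitals come next: the gap from the HOMO of partner B to the LUMO of partner A at B3LYP-D3(BJ)/def2-SVP, 7.6 eV, is larger than the gap from the HOMO of partner A to the LUMO of partner B at B3LYP-D3(BJ)/def2-SVP, 6.2 eV.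

Now the geometry of the saddle point, beginning at boron. The computed structure takes this bond from B8-H8 at 1.23 Å at the reactant end of the path to B8-H8 at 1.36 Å at the transition state. The forecast of 1.38 Å for B8-H8 is 0.02 Å longer than the calculated value and counts as a hit. The oxygen end shows H6-O9 at 0.97 Å at the product end of the path, against H6-O9 at 1.41 Å at the transition state. The forecast of 1.50 Å for H6-O9 is 0.09 Å longer than the calculated value and counts as a hit. The nitrogen end has H6-N6 at 1.12 Å, and the carbon end has H8-C7 at 1.40 Å.

How far has each bond come? Charges are IAO charges and bond orders are Wiberg bond orders in the IAO basis, at B3LYP-D3(BJ)/def2-SVP. On the charge side, partner A has given up 0.27 e of charge at the transition state, and partner B has taken up 0.27 e of charge at the transition state. Among the breaking bonds, the bond order of B8-H8 at the transition state, 0.53, is smaller than that of H6-N6, 0.64. Among the forming bonds, the bond order of H8-C7 at the transition state, 0.41, is larger than that of H6-O9, 0.25. The two bonds between the heavy atoms show C7-O9 with a bond order of 1.43 at the transition state and B8-N6 with a bond order of 0.90. B8-H8 has made 45% of its change in bond order, and H8-C7 has made 43% of its change in bond order. H6-O9 has made 30% of its change in bond order, and H6-N6 has made 29% of its change in bond order. On average the four forming and breaking bonds stand at 37% of their change in bond order. The step has a synchronicity of 0.87 at the transition state. The blind forecast that the transition state would be central does not hold: the saddle point is early.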